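Look at the two reactants as drawn, `[NH2:2][C:3](=[O:4])[CH2:5][CH:8]=O` and `C[NH:2][C:3](=[O:4])[CH2:5][CH:8]=O`. In each, an amide nitrogen N2 sits on the acyl carbon C3, which carries O4. C3 is joined to the methylene carbon C5, and C5 holds the aldehyde carbon C8. What has to happen? Written out for the hydrogen member, the step is `O=[CH:8][CH2:5][C:3](=[O:4])[NH2:2]>>[O:4]=[C:3]=[CH2:5].O=[CH:8][NH2:2]`. N2-C8 forms, C5-C8 breaks, and the bond between N2 and C3 breaks. The reacting atoms N2, C3, C5 and C8 make a ring of four atoms.

Where is the one change? It sits on N2 itself, an atom that takes on one bond and gives up another. One member has hydrogen there, the other has methyl.

What would you say from the structures alone? The forecaster reasoned that a methyl group feeds electron density to the nitrogen, and that this should make it a better nucleophile toward the aldehyde carbon. It thought that the same donation would also steady the reactant amide. The forecaster judged that the first effect should outweigh the second, so the methyl member was expected to have the lower barrier by a small margin.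

Now you need energies, and for these the level is ωB97M-V/def2-TZVP//B3LYP-D3(BJ)/def2-SVP in the gas phase and the energies are given in electronic energy, unless something else is named; a barrier is counted from the minimum at the reactant end of the path. On the direction: the blind forecast that the methyl member would have the lower barrier holds: the barrier in electronic energy above the minimum at the reactant end of the path at ωB97M-V/def2-TZVP//B3LYP-D3(BJ)/def2-SVP in the gas phase for the methyl member, 57.5 kcal/mol, is lower than that for the hydrogen member, 61.3 kcal/mol. The calculation gives the difference directly: the barrier in electronic energy above the minimum at the reactant end of the path at ωB97M-V/def2-TZVP//B3LYP-D3(BJ)/def2-SVP in the gas phase of the methyl member lies 3.8 kcal/mol below that of the hydrogen member. On its size: the blind forecast of 1.5 kcal/mol for the gap by which the methyl member would lie below the other, both barriers taken in electronic energy above the minimum at the reactant end of the path at ωB97M-V/def2-TZVP//B3LYP-D3(BJ)/def2-SVP in the gas phase, came out 2.3 kcal/mol too small.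

Where does each step end? The calculation finds that the reaction energy in electronic energy between the minima at the two ends of the path at ωB97M-V/def2-TZVP//B3LYP-D3(BJ)/def2-SVP in the gas phase for the hydrogen member, 21.7 kcal/mol, and that for the methyl member, 22.3 kcal/mol, are about the same.

Now go to the two transition states. For what comes next, the bond orders are of Wiberg's kind, in the IAO basis and the charges are IAO charges, at B3LYP-D3(BJ)/def2-SVP. Start with the bond that the nitrogen makes: the share of its change in bond order that N2-C8 has made at the transition state of the hydrogen member, 53%, and that at the transition state of the methyl member, 54%, are about the same. Then the bond that it gives up: the share of its change in bond order that C3-N2 has made at the transition state of the hydrogen member, 38%, and the share of its change in bond order that N2-C3 has made at the transition state of the methyl member, 39%, are about the same. Then the carbon-carbon bond: the share of its change in bond order that C5-C8 has made at the transition state of the hydrogen member, 57%, and that at the transition state of the methyl member, 56%, are about the same. Within the hydrogen member, at the transition state of the hydrogen member, C5-C8 and N2-C8 are about equally far along, and at the transition state of the methyl member, C5-C8 and N2-C8 are about equally far along. As for the place on the path, the transition state is central in both members.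

What about the charges? Take the three carbons one by one. For the aldehyde carbon, the charge on C8 at the transition state of the hydrogen member, 0.28 e, and that at the transition state of the methyl member, 0.28 e, are about the same. For the methylene carbon, the charge on C5 at the transition state of the hydrogen member, -0.47 e, and that at the transition state of the methyl member, -0.47 e, are about the same. For the acyl carbon, the charge on C3 at the transition state of the hydrogen member, 0.41 e, and that at the transition state of the methyl member, 0.40 e, are about the same. That leaves the atom that carries the changed group, and there the calculation finds that the charge on N2 at the transition state of the hydrogen member, -0.36 e, is more negative than that at the transition state of the methyl member, -0.21 e.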